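Start with the molecule as drawn, `C=[C:4]([O:8]C)/[CH:3]=[N:5]/N`. C4 carries a terminal methylene group, the methoxy oxygen O8 and the carbon C3. C3 has one hydrogen and is double-bonded to N5, and N5 in turn bears an amino group. The product is `C=[C:4]=[CH:3][N:5](N)[O:8]C`. Here the methoxy group sits on N5, and C4 stands in the middle of an allene. To get from one to the other, C4-O8 breaks and O8-N5 forms. C3-N5 drops to a single bond, and C4-C3 rises to a double bond. The methoxy group therefore travels from carbon to nitrogen across the C3 atom between them. At the saddle point the reacting atoms C4, C3, N5 and O8 form a ring of four atoms.

How high is the barrier for such a shift, and how does the answer depend on the level chosen? What does the product cost against the starting material? A word on conventions comes before any energy: the level is B3LYP-D3(BJ)/def2-SVP in the gas phase and the energies are given in electronic energy, unless something else is named; a barrier is counted from the minimum at the reactant end of the path.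

For the climb to the saddle point, keeping the structures of the saddle point and of the minima on both sides as B3LYP-D3(BJ)/def2-SVP gave them, the barrier in electronic energy above the minimum at the reactant end of the path in the gas phase is 84.6 kcal/mol at B3LYP-D3(BJ)/def2-SVP, 84.8 kcal/mol at B3LYP/def2-SVP, 95.5 kcal/mol at M06-2X/def2-TZVP and 90.0 kcal/mol at ωB97M-V/def2-TZVP.

The reaction energies come next, in the same order of levels. On its own geometries the calculation gives a reaction energy in electronic energy between the minima at the two ends of the path at B3LYP-D3(BJ)/def2-SVP in the gas phase that comes to 52.4 kcal/mol. Leaving out the dispersion term yields a reaction energy in electronic energy between the minima at the two ends of the path at B3LYP/def2-SVP//B3LYP-D3(BJ)/def2-SVP in the gas phase that comes to 52.0 kcal/mol. The third level returns a reaction energy in electronic energy between the minima at the two ends of the path at M06-2X/def2-TZVP//B3LYP-D3(BJ)/def2-SVP in the gas phase that comes to 50.8 kcal/mol. The fourth level has a reaction energy in electronic energy between the minima at the two ends of the path at ωB97M-V/def2-TZVP//B3LYP-D3(BJ)/def2-SVP in the gas phase that comes to 49.6 kcal/mol.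

Now the shifts in the barrier against the level of the geometries. As for the dispersion correction, at B3LYP-D3(BJ)/def2-SVP, in electronic energy, the D3(BJ) dispersion term moves the barrier, counted from the minimum at the reactant end of the path, by 0.2 kcal/mol, which counts as about the same. For the next level, in electronic energy in the gas phase, the change from B3LYP-D3(BJ)/def2-SVP to M06-2X/def2-TZVP//B3LYP-D3(BJ)/def2-SVP raises the barrier, counted from the minimum at the reactant end of the path, by 10.9 kcal/mol. Finally, in electronic energy in the gas phase, the change from B3LYP-D3(BJ)/def2-SVP to ωB97M-V/def2-TZVP//B3LYP-D3(BJ)/def2-SVP raises the barrier, counted from the minimum at the reactant end of the path, by 5.4 kcal/mol.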